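`O=C(c1cccc([C:2]#[N+:1][S-:5])c1)C(F)(F)F.[CH2:7]=[CH2:4]>>O=C(c1cccc([C:2]2=[N:1][S:5][CH2:4][CH2:7]2)c1)C(F)(F)F`

`Cc1cccc([C:2]#[N+:1][S-:5])c1.[CH2:7]=[CH2:4]>>Cc1cccc([C:2]2=[N:1][S:5][CH2:4][CH2:7]2)c1`

Read from left to right, both reactions drawn here are of one class: each is a 1,3-dipolar cycloaddition of a nitrile sulfide to an alkene.

Note to self: one group is swapped between these two, and everything else in the drawings is identical. The trifluoroacetyl member has a trifluoroacetyl group on the benzene ring, and the methyl member has a methyl group in that position. That position is meta to the ring carbon carrying C2. The group sits on neither a reacting atom nor a neighbour of one: it is further off, two ring bonds away from the ring carbon that holds C2.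

The reacting end of the aryl partner in both members is the chain C2, N1, S5. C2 is bonded to the ring and triple-bonded to N1, and N1 is singly bonded to S5, with a formal plus on N1 and a formal minus on S5. The other partner is ethene, C7 double-bonded to C4, unsubstituted and identical in both members.

Bond changes, the same for both: C2-C7 forms and S5-C4 forms. C7-C4 drops to a single bond. C2-N1 is drawn triple in the reactant and double in the product. No bond is drawn as breaking, and no atom leaves.

Each product is one neutral molecule with no formal charges. Each holds a five-membered ring with one sulfur, one nitrogen and three carbons. Going round it: C2, N1, S5, C4, C7, back to C2. C2 keeps its bond to the benzene ring, and the trifluoroacetyl or methyl group stays on its ring carbon.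

The zero of both barriers is the separated molecules; at 1.0 kcal/mol or less a gap counts as too close to call; the geometries come from B3LYP-D3(BJ)/def2-SVP for both kinds of energy, the harmonic frequencies from the same level; all barriers here come from one level, B3LYP-D3(BJ)/def2-SVP, in the gas phase; a free energy here means 298.15 K and an ideal gas at 1 atm for every molecule; the free energy, unlike the electronic energy, counts that two separate molecules give up free motion to reach one saddle point.

In electronic energy the barrier is 2.6 kcal/mol for the trifluoroacetyl member and 4.0 kcal/mol for the methyl member: the trifluoroacetyl member has the lower barrier, by 1.4 kcal/mol.

The barriers in free energy are 15.0 kcal/mol for the trifluoroacetyl member and 16.4 kcal/mol for the methyl member: the trifluoroacetyl member has the lower barrier, by 1.4 kcal/mol.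

The barriers move by +12.4 kcal/mol for the trifluoroacetyl member and by +12.4 kcal/mol for the methyl member between electronic energy and free energy; the gap, the methyl member's barrier less the trifluoroacetyl member's, stays at +1.4 kcal/mol: unchanged to the tenth.

Across 522 counted pairs of 364 reactions in this class, 13.0 kcal/mol is the median size of a barrier's move and 0.5 kcal/mol that of a gap's; eight of ten gaps move by 1.0 kcal/mol or less; of the 284 pairs whose gap is called in electronic energy, the order in free energy is the same in 229, the reverse in 1 and too close to call in 54; the count takes in this pair too.

Should a further pair of this class come up, the gap in electronic energy stands for the gap in free energy, give or take 1.0 kcal/mol in eight cases of ten; the barriers themselves move at least twice as far: 13.0 kcal/mol in the median against 0.5 kcal/mol; none of these numbers says how accurate the harmonic treatment is.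

With 0.0 kcal/mol, the move of this pair's gap lies within the allowance of 1.0 kcal/mol; the order of the two holds, with the trifluoroacetyl member the lower in electronic energy as in free energy.

How often such an estimate holds was counted on some computed cases of the class; for further cases it may hold less often.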